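`CC(=O)OCc1ccc[c:5]([N:1]=[N+:9]=[N-:4])[n:2]1`

A: On the drawing, an azide chain N1, N9, N4 hangs on C5 of a pyridine ring, and C5 is bonded to the ring nitrogen N2. The other carbon beside N2 carries a methylene arm with the ester group. The step as drawn is `CC(=O)OCc1ccc[c:5]([N:1]=[N+:9]=[N-:4])[n:2]1>>CC(=O)OCc1ccc[c:5]2[n:1][n:9][n:4][n:2]12`. As drawn, from left to right, this step is an azide-tetrazole ring closure.

B: Which bonds have to change?

A: N2-N4 forms. No bond breaks as drawn. The product as drawn holds a five-membered ring fused to the six-membered one.

B: What cost would one expect from those structures?

A: The forecaster reasoned that the price should lie in bending the azide at N9 and in localizing part of the pi system of the pyridine ring. It argued that the ester group would slightly weaken N2 as a donor and nudge the barrier up by a small amount.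

B: And the ring nitrogen itself?

A: The forecaster judged that a nitrogen in an aromatic ring should be a weaker donor than an amine, and that the new ring would pay back the cost.

B: Where should N2 and N4 stand at the transition state?

A: The forecaster pictured the two atoms still well separated there.

B: And the calculation?

A: The optimised structure has an N2-N4 distance of 1.97 Å at the transition state, against an N2-N4 distance of 1.35 Å at the product end of the path. The blind forecast of 2.05 Å for N2-N4 at the transition state was 0.08 Å too long, which counts as a hit.

B: What does the bonding look like at that point?

A: The charges are IAO charges and the bond orders are of Wiberg's kind, in the IAO basis, at B3LYP-D3(BJ)/def2-SVP. The saddle point carries a bond order of 0.46 for N2-N4 at the transition state, beside a bond order of 1.18 for C5-N1 and a bond order of 2.07 for N9-N4. N2-N4 stands at 37% of its change in bond order, and the transition state is early.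

B: How many stages does the path have?

A: The path has a single stage.

B: How high is the climb?

A: Energies are given in electronic energy at ωB97M-V/def2-TZVP//B3LYP-D3(BJ)/def2-SVP in the gas phase, unless something else is named, and a barrier is counted from the minimum at the reactant end of the path. The calculation arrives at a barrier in electronic energy above the minimum at the reactant end of the path at ωB97M-V/def2-TZVP//B3LYP-D3(BJ)/def2-SVP in the gas phase that comes to 19.8 kcal/mol. The blind forecast of 23.0 kcal/mol for the barrier in electronic energy above the minimum at the reactant end of the path at ωB97M-V/def2-TZVP//B3LYP-D3(BJ)/def2-SVP in the gas phase was 3.2 kcal/mol too high.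

B: Where does the step end?

A: The closed ring comes with a reaction energy in electronic energy between the minima at the two ends of the path at ωB97M-V/def2-TZVP//B3LYP-D3(BJ)/def2-SVP in the gas phase that comes to -4.5 kcal/mol.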